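Let us put the step on the board: `COC(=O)[N:2]=[N+:1]=[N-:7].CCC[CH:8]=[CH2:9]>>CCC[C@@H:8]1[N:2](C(=O)OC)[N:1]=[N:7][CH2:9]1`. N2 carries the methoxycarbonyl group and stands next to N1, which bears the formal positive charge, and the terminal N7 bears the formal negative charge. On the alkene, C8 carries the propyl chain and C9 is a methylene end. The new bonds are N2-C8 and N7-C9. N2-N1 drops to a single bond, and C8-C9 drops to a single bond. The product as drawn holds a five-membered ring of three nitrogens and two carbons, with the methoxycarbonyl group on N2 and the propyl chain on C8.

As drawn, from left to right, this step is a 1,3-dipolar cycloaddition of an azide to an alkene.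

Two questions stand open. How high is the climb to the saddle point between these structures? And of the several numbers that belong to that one saddle point, which do we mean when we say the barrier?

We need a convention before any number reaches the board. Here the level is ωB97M-V/def2-TZVP//B3LYP-D3(BJ)/def2-SVP in the gas phase, energies are told in electronic energy and a barrier is measured from the separated molecules, save where something else is named. On that footing the saddle point stands at a 19.6 kcal/mol barrier at ωB97M-V/def2-TZVP//B3LYP-D3(BJ)/def2-SVP in the gas phase, in electronic energy, above the separated molecules.

Now we change the kind of energy and leave the structures alone. The next entry on the board is a 20.6 kcal/mol barrier at ωB97M-V/def2-TZVP//B3LYP-D3(BJ)/def2-SVP in the gas phase, in electronic energy with zero-point energy, above the separated molecules. The enthalpy of activation is the enthalpy difference between the saddle point and the separated molecules that reach it. Our board carries it as a 20.1 kcal/mol barrier at ωB97M-V/def2-TZVP//B3LYP-D3(BJ)/def2-SVP in the gas phase, in enthalpy, above the separated molecules. Put as a shift, the barrier, counted from the separated molecules, moves by 0.5 kcal/mol when enthalpy takes the place of electronic energy at B3LYP-D3(BJ)/def2-SVP in the gas phase: the two values count as about the same. Free energy comes next, with a 32.7 kcal/mol barrier at ωB97M-V/def2-TZVP//B3LYP-D3(BJ)/def2-SVP in the gas phase, in free energy (harmonic, 1 atm), above the separated molecules. Put as a shift, the barrier, counted from the separated molecules, rises by 13.1 kcal/mol when free energy (harmonic, 1 atm) takes the place of electronic energy at B3LYP-D3(BJ)/def2-SVP in the gas phase. The treatment of the low modes comes after that, and we write a 33.7 kcal/mol barrier at ωB97M-V/def2-TZVP//B3LYP-D3(BJ)/def2-SVP in the gas phase, in free energy (low modes after Grimme, 1 atm), above the separated molecules. A change of standard state brings us to a 30.8 kcal/mol barrier at ωB97M-V/def2-TZVP//B3LYP-D3(BJ)/def2-SVP in the gas phase, in free energy (harmonic, 1 M), above the separated molecules. For the low-mode treatment on that standard state, we write a 31.8 kcal/mol barrier at ωB97M-V/def2-TZVP//B3LYP-D3(BJ)/def2-SVP in the gas phase, in free energy (low modes after Grimme, 1 M), above the separated molecules.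

What happens when we hold the geometries and change the method? Keeping the structures of the saddle point and of the minima on both sides as B3LYP-D3(BJ)/def2-SVP gave them, the barrier in electronic energy above the separated molecules in the gas phase is 12.4 kcal/mol at B3LYP-D3(BJ)/def2-SVP, 10.5 kcal/mol at B3LYP-D3(BJ)/6-31G(d), 22.0 kcal/mol at M06-2X/def2-TZVP, 17.2 kcal/mol at ωB97X-D/def2-SVP and 19.6 kcal/mol at ωB97M-V/def2-TZVP. Each of these can also be set against the level of the geometry itself. On that comparison, going from B3LYP-D3(BJ)/def2-SVP to B3LYP-D3(BJ)/6-31G(d)//B3LYP-D3(BJ)/def2-SVP, in electronic energy in the gas phase, lowers the barrier, counted from the separated molecules, by 1.9 kcal/mol. In the same way, going from B3LYP-D3(BJ)/def2-SVP to ωB97X-D/def2-SVP//B3LYP-D3(BJ)/def2-SVP, in electronic energy in the gas phase, raises the barrier, counted from the separated molecules, by 4.8 kcal/mol. And going from B3LYP-D3(BJ)/def2-SVP to M06-2X/def2-TZVP//B3LYP-D3(BJ)/def2-SVP, in electronic energy in the gas phase, raises the barrier, counted from the separated molecules, by 9.6 kcal/mol.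

Last come the continuum media, two models for each of two solvents. On the first of these, going from the gas phase to a conductor-like polarizable continuum model of acetonitrile at B3LYP-D3(BJ)/def2-SVP, in electronic energy, moves the barrier, counted from the separated molecules, by 0.8 kcal/mol: the two values count as about the same. On the second, going from the gas phase to the SMD (solvation model based on density) continuum model of acetonitrile at B3LYP-D3(BJ)/def2-SVP, in electronic energy, moves the barrier, counted from the separated molecules, by 0.6 kcal/mol: the two values count as about the same. On the third, going from the gas phase to a conductor-like polarizable continuum model of toluene at B3LYP-D3(BJ)/def2-SVP, in electronic energy, moves the barrier, counted from the separated molecules, by 0.5 kcal/mol: the two values count as about the same. On the fourth, going from the gas phase to the SMD (solvation model based on density) continuum model of toluene at B3LYP-D3(BJ)/def2-SVP, in electronic energy, moves the barrier, counted from the separated molecules, by 0.9 kcal/mol: the two values count as about the same.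

Where does the step lead? The path ends with a -30.2 kcal/mol reaction energy at ωB97M-V/def2-TZVP//B3LYP-D3(BJ)/def2-SVP in the gas phase, in electronic energy, between the minima at the two ends of the path. It also has a -26.0 kcal/mol reaction energy at B3LYP-D3(BJ)/def2-SVP in the gas phase, in electronic energy, between the minima at the two ends of the path.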